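Looking at `C1CC1[N+:2](=[CH2:8])[O-:5].C/[N:7]=[CH:1]/CC(F)(F)F>>C[N:7]1[CH2:8][N:2](C2CC2)[O:5][C@H:1]1CC(F)(F)F`, the bonds to make are C8-N7 and O5-C1. Nothing has to be cut outright: C8-N2 drops to a single bond and N7-C1 drops to a single bond. As drawn, from left to right, this step is a 1,3-dipolar cycloaddition of a nitrone to an imine. The nitrone `[CH2:8]=[N+:2]([O-:5])C1CC1` brings a cyclopropyl ring on N2, and its reacting ends are C8 and O5. The imine `C/[N:7]=[CH:1]/CC(F)(F)F` brings a methyl group on N7 and, on C1, a methylene carrying the trifluoromethyl group. Once both new bonds stand, N7, C8, N2, O5 and C1 are joined in one ring, and C1 is a stereocentre. The transition state in the calculation is exo.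

Before planning a reaction like this, I want one number: how high is the pass? But a barrier is a height above something, so above what is it counted? And how far does that height move when the method or the solvent is changed?

To keep the bookkeeping plain, unless the sentence names something else, read every energy as electronic energy at ωB97M-V/def2-TZVP on geometries from B3LYP-D3(BJ)/def2-SVP in the gas phase and every barrier as measured from the separated molecules. On that count the step faces a barrier that comes to 16.2 kcal/mol above the separated molecules, in electronic energy at ωB97M-V/def2-TZVP//B3LYP-D3(BJ)/def2-SVP in the gas phase.

Now the other zero. Two molecules can sit together before they react, and this path has such a minimum at its reactant end. That minimum is a starting point of its own, and with it the same saddle point carries a barrier that comes to 20.3 kcal/mol above the complex of the two partners, in electronic energy at ωB97M-V/def2-TZVP//B3LYP-D3(BJ)/def2-SVP in the gas phase. Counted from the complex of the two partners the barrier in electronic energy at B3LYP-D3(BJ)/def2-SVP in the gas phase is 6.5 kcal/mol higher than counted from the separated molecules. One caution: in a basis of this size each partner borrows the other's basis functions once the two are close, which lowers the complex and the transition state by a few kcal/mol against the separated molecules (basis-set superposition).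

Now keep the structures fixed and change the method. One set of structures, the saddle point and the minima on both sides as optimised at B3LYP-D3(BJ)/def2-SVP, gives a barrier in electronic energy above the separated molecules in the gas phase of 13.3 kcal/mol at B3LYP-D3(BJ)/def2-SVP, 13.3 kcal/mol at M06-2X/6-31G(d), 12.1 kcal/mol at PBE0-D3(BJ)/def2-SVP, 14.4 kcal/mol at ωB97X-D/def2-SVP and 16.2 kcal/mol at ωB97M-V/def2-TZVP. Each of these can be set against the level that made the geometries. Going from B3LYP-D3(BJ)/def2-SVP to M06-2X/6-31G(d)//B3LYP-D3(BJ)/def2-SVP, in electronic energy in the gas phase, moves the barrier, counted from the separated molecules, by 0.0 kcal/mol: the two values count as about the same. Of the remaining two, going from B3LYP-D3(BJ)/def2-SVP to PBE0-D3(BJ)/def2-SVP//B3LYP-D3(BJ)/def2-SVP, in electronic energy in the gas phase, lowers the barrier, counted from the separated molecules, by 1.2 kcal/mol, while going from B3LYP-D3(BJ)/def2-SVP to ωB97X-D/def2-SVP//B3LYP-D3(BJ)/def2-SVP, in electronic energy in the gas phase, raises the barrier, counted from the separated molecules, by 1.1 kcal/mol.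

I run reactions in a solvent, so last comes the medium: two solvents, each in two continuum models. At B3LYP-D3(BJ)/def2-SVP, in electronic energy, a conductor-like polarizable continuum model of acetonitrile in place of the gas phase raises the barrier, counted from the separated molecules, by 2.4 kcal/mol, and at B3LYP-D3(BJ)/def2-SVP, in electronic energy, the SMD (solvation model based on density) continuum model of acetonitrile in place of the gas phase raises the barrier, counted from the separated molecules, by 1.4 kcal/mol. The second solvent comes next, with the same two models. At B3LYP-D3(BJ)/def2-SVP, in electronic energy, a conductor-like polarizable continuum model of toluene in place of the gas phase raises the barrier, counted from the separated molecules, by 1.2 kcal/mol, and at B3LYP-D3(BJ)/def2-SVP, in electronic energy, the SMD (solvation model based on density) continuum model of toluene in place of the gas phase moves the barrier, counted from the separated molecules, by 0.9 kcal/mol: the two values count as about the same.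

That leaves the question of where the step ends up. The step has a reaction energy of -19.4 kcal/mol between the minima at the two ends of the path, in electronic energy at ωB97M-V/def2-TZVP//B3LYP-D3(BJ)/def2-SVP in the gas phase. It also has a reaction energy of -14.6 kcal/mol between the minima at the two ends of the path, in electronic energy at B3LYP-D3(BJ)/def2-SVP in the gas phase.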